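`F[C:9]1=[CH:1][CH2:6]C[CH2:8]1`

I start with the bonds. H6-H8 has to form, while H6-C6 and C8-H8 have to break. C6-C1 rises to a double bond, C9-C8 rises to a double bond, and C1-C9 drops to a single bond. The fluorine stays on C9. The ring keeps its five atoms.

The step drawn here, read from left to right, is a loss of dihydrogen from a five-membered ring (a 1,4-elimination across the ring).

H6 sits on C6 and H8 sits on C8. One unlabelled carbon stands between C6 and C8. I note that and move on to the energy of the step.

The saddle point and the minima on both sides were optimised at B3LYP-D3(BJ)/def2-SVP. Every other level I use is a single point on those geometries. So I ask three things. How high is the barrier at each level? What does the reaction energy come to at each level? How far does each barrier shift from the one at the geometry's own level?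

Unless something else is named, an energy here is an electronic energy at B3LYP-D3(BJ)/def2-SVP in the gas phase, and a barrier is counted from the reactant at its lowest located minimum.

I begin at the geometry's own level. Going from `FC1=CCCC1` to the saddle point costs a 62.2 kcal/mol barrier in electronic energy above the reactant at its lowest located minimum at B3LYP-D3(BJ)/def2-SVP in the gas phase. For the whole step, I write down a reaction energy in electronic energy between the separate, relaxed molecules of the two sides at B3LYP-D3(BJ)/def2-SVP in the gas phase that comes to 33.6 kcal/mol. That is my reference.

Now the single points, one functional at a time, one basis set after another. The climb comes out as a 68.8 kcal/mol barrier in electronic energy above the reactant at its lowest located minimum at M06-2X/6-31G(d)//B3LYP-D3(BJ)/def2-SVP in the gas phase. The whole step carries a reaction energy in electronic energy between the separate, relaxed molecules of the two sides at M06-2X/6-31G(d)//B3LYP-D3(BJ)/def2-SVP in the gas phase that comes to 36.3 kcal/mol. I check the shift straight away. In electronic energy in the gas phase, the change from B3LYP-D3(BJ)/def2-SVP to M06-2X/6-31G(d)//B3LYP-D3(BJ)/def2-SVP raises the barrier, counted from the reactant at its lowest located minimum, by 6.7 kcal/mol.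

Next on my list is another basis set. The climb now reads as a 67.3 kcal/mol barrier in electronic energy above the reactant at its lowest located minimum at M06-2X/6-311+G(d,p)//B3LYP-D3(BJ)/def2-SVP in the gas phase. The whole step carries a reaction energy in electronic energy between the separate, relaxed molecules of the two sides at M06-2X/6-311+G(d,p)//B3LYP-D3(BJ)/def2-SVP in the gas phase that comes to 33.5 kcal/mol. Again the shift. In electronic energy in the gas phase, the change from B3LYP-D3(BJ)/def2-SVP to M06-2X/6-311+G(d,p)//B3LYP-D3(BJ)/def2-SVP raises the barrier, counted from the reactant at its lowest located minimum, by 5.1 kcal/mol.

Then comes a third basis set. I write down a 67.0 kcal/mol barrier in electronic energy above the reactant at its lowest located minimum at M06-2X/def2-TZVP//B3LYP-D3(BJ)/def2-SVP in the gas phase. Beside it goes a reaction energy in electronic energy between the separate, relaxed molecules of the two sides at M06-2X/def2-TZVP//B3LYP-D3(BJ)/def2-SVP in the gas phase that comes to 32.7 kcal/mol. The shift once more. In electronic energy in the gas phase, the change from B3LYP-D3(BJ)/def2-SVP to M06-2X/def2-TZVP//B3LYP-D3(BJ)/def2-SVP raises the barrier, counted from the reactant at its lowest located minimum, by 4.9 kcal/mol.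

I change functional now. The saddle point gets a 67.9 kcal/mol barrier in electronic energy above the reactant at its lowest located minimum at ωB97X-D/6-311+G(d,p)//B3LYP-D3(BJ)/def2-SVP in the gas phase. The whole step gets a reaction energy in electronic energy between the separate, relaxed molecules of the two sides at ωB97X-D/6-311+G(d,p)//B3LYP-D3(BJ)/def2-SVP in the gas phase that comes to 35.5 kcal/mol. I take the shift. In electronic energy in the gas phase, the change from B3LYP-D3(BJ)/def2-SVP to ωB97X-D/6-311+G(d,p)//B3LYP-D3(BJ)/def2-SVP raises the barrier, counted from the reactant at its lowest located minimum, by 5.7 kcal/mol.

One level remains. I note a 67.7 kcal/mol barrier in electronic energy above the reactant at its lowest located minimum at ωB97X-D/def2-TZVP//B3LYP-D3(BJ)/def2-SVP in the gas phase. With it stands a reaction energy in electronic energy between the separate, relaxed molecules of the two sides at ωB97X-D/def2-TZVP//B3LYP-D3(BJ)/def2-SVP in the gas phase that comes to 34.8 kcal/mol. Last comes the shift. In electronic energy in the gas phase, the change from B3LYP-D3(BJ)/def2-SVP to ωB97X-D/def2-TZVP//B3LYP-D3(BJ)/def2-SVP raises the barrier, counted from the reactant at its lowest located minimum, by 5.5 kcal/mol.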